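`[n:7]1[c:6](-[c:1]2[cH:5]cc(c[c:4]2[CH3:8])C)[c:2]2c([nH]cc2[Br:3])nc1SC`

How high is the barrier to turning the benzene ring about C1-C6 in this molecule? An exam answer starts from the drawing: `[n:7]1[c:6](-[c:1]2[cH:5]cc(c[c:4]2[CH3:8])C)[c:2]2c([nH]cc2[Br:3])nc1SC`. Reading the labels, a pyrimidine ring containing N7 and C6 shares an edge with a pyrrole ring whose nitrogen carries a hydrogen. C2 is a fusion atom of these rings and is bonded to C6. The bromine Br3 sits on the pyrrole carbon bonded to C2, and a methylthio group sits on the pyrimidine carbon bonded to N7. The benzene ring hangs from C6 through its atom C1 and carries a further methyl group at the position across the ring from C1. No bond forms or breaks, and C1-C6 is the single link between the ring systems. The motion is a biaryl-type turn through the plane. Around C1-C6, C2 belongs to a fused ring, N7 is bare, C4 bears a methyl group and C5 bears a hydrogen. Both geometries and energies are those of OrbMol v2 (a neural network potential). The drawing leaves several questions open. Which atoms meet as the rings pass each other, and how near do they come? How far does the twist swing between the end points? Does the link C1-C6 stretch on the way, and does the angle at C1 open? Does the end lie level with the start? In the flat form C4 lines up with N7, and C5 with C2. The twist about C1-C6 reads 0° in the transition structure, against about 60° in the form it leaves and about 60° in the form it reaches. The torsion C4-C1-C6-C2 is 180° at the transition state. Where C4 passes N7, the nearest approach is H8···N7 at 2.48 Å. Where C5 passes C2, H5···Br3 closes to 2.31 Å in the transition structure. The potential imitates ωB97M-V with def2-TZVPD. C1-C6 is 1.49 Å in the transition state, against 1.48 Å in the form it leaves and 1.48 Å in the form it reaches. The angle C4-C1-C6 moves from 121° through 123° in the transition state to 121°. The energies complete the answer. The measure is gas-phase electronic energy, from the starting form. The path climbs to a saddle point 11.5 kcal/mol above the start. The path began from one starting conformer. The end lies at 0.0 kcal/mol against the start, which counts as level. Only this passage was computed, not the one that brings C4 past C2.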